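A: Start from the drawing, `CC(C)(C)[C@@H:3]([O:8][CH:1]=[CH2:2])[CH:5]=[CH2:6]`. C3 carries a tert-butyl group, the oxygen O8 and the vinyl group made of C5 and C6. O8 carries a second vinyl group, made of C1 and C2.

B: And the product?

A: `CC(C)(C)/[CH:3]=[CH:5]/[CH2:6][CH2:2][CH:1]=[O:8]`, an aldehyde with the tert-butyl group on an alkene carbon. C2-C6 forms. O8-C3 breaks. C1-O8 rises to a double bond, and C3-C5 rises to a double bond. C2-C1 drops to a single bond, and C5-C6 drops to a single bond.

B: So six atoms take part. What shape do they make at the transition state?

A: The reacting atoms form a ring of six atoms, and the shape studied is the boat.

B: What would one say from the structures alone?

A: The forecaster reasoned that this is a single pericyclic shift with one barrier and no intermediate. The forecaster thought that the boat should cost extra over a chair, and that the tert-butyl group would add to that cost. It reasoned that the same group on C3 should ease the cleavage of the carbon-oxygen bond and trim the barrier somewhat.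

B: And the timing of the two bonds?

A: The forecaster expected O8-C3 to stretch before C2-C6 closes, because an electron-releasing group on C3 should favour cleavage. The forecaster inferred that such a dissociative transition state would come before the midpoint of the bond changes.

B: Then walk the path. Under which conventions?

A: Throughout, energies are given in electronic energy at B3LYP-D3(BJ)/def2-SVP in the gas phase, unless something else is named, and a barrier is counted from the minimum at the reactant end of the path. Also, the bond orders are of Wiberg's kind, in the IAO basis.

B: Take the top of the path. How do the two bonds stand there?

A: Look at both distances across the ring: at 43% of the stretch of the path in which the bonds change the electronic energy at B3LYP-D3(BJ)/def2-SVP in the gas phase is 29.2 kcal/mol above the minimum at the reactant end of the path, with C2-C6 at 2.47 Å (bond order 0.27), O8-C3 at 2.02 Å (0.35).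

B: That is the saddle point itself?

A: Yes, the transition state comes at 43% of the stretch of the path in which the bonds change.

B: What about its position?

A: The blind forecast that the transition state would be early does not hold: judged by how far the bond changes have come, the transition state is central.

B: Which bond has gone further there?

A: In the bond orders, O8-C3 is further along than C2-C6 at the transition state. On the sequence over the whole path, the blind forecast that O8-C3 would change before C2-C6 along the path holds: along the path C2-C6 lags behind O8-C3.

B: The height, then.

A: The calculation finds a barrier in electronic energy above the minimum at the reactant end of the path at B3LYP-D3(BJ)/def2-SVP in the gas phase that comes to 29.2 kcal/mol. On the same geometries a second method gives a barrier in electronic energy above the minimum at the reactant end of the path at ωB97M-V/def2-TZVP//B3LYP-D3(BJ)/def2-SVP in the gas phase that comes to 35.9 kcal/mol.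

B: And the estimate of the height?

A: For the barrier, the blind forecast of 33.0 kcal/mol for the barrier in electronic energy above the minimum at the reactant end of the path at B3LYP-D3(BJ)/def2-SVP in the gas phase lies 3.8 kcal/mol over the calculated value.

B: Is there any stop on the way over?

A: As to the course of the path, the blind forecast that the path would run in one stage holds: the path runs in one stage.

B: Finish at the product end. Where do the carbon-carbon bond and the oxygen stand?

A: The stretch closes with the chain joined at C2 and C6: at 100% of the stretch of the path in which the bonds change the electronic energy at B3LYP-D3(BJ)/def2-SVP in the gas phase is 1.6 kcal/mol above the minimum at the reactant end of the path, with C2-C6 at 1.67 Å (bond order 0.91), O8-C3 at 2.44 Å (0.03).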